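Start at the reactant end of the path, where no bond has begun to change yet. The molecule there is an imidate, and the step as drawn is `Fc1cccc(/[CH:3]=[CH:9]/[CH2:6][O:5][C:4](C(Cl)(Cl)Cl)=[NH:7])c1>>Fc1cccc([C@@H:3]([NH:7][C:4](C(Cl)(Cl)Cl)=[O:5])[CH:9]=[CH2:6])c1`. The step drawn here, read from left to right, is a [3,3]-sigmatropic rearrangement of an allylic imidate to an amide (the Overman type).

Read the reactant atom by atom. C4 is the imidate carbon: it carries a trichloromethyl group, is double-bonded to N7 and single-bonded to O5. N7 carries one hydrogen. O5 links C4 to C6, a methylene carbon. C6 is joined to C9, and C9 is double-bonded to C3, with that double bond drawn trans. C9 and C3 each carry one hydrogen. C3 also carries the aromatic ring, a phenyl ring with a fluorine meta to the chain. So the reacting stretch runs N7, C4, O5, C6, C9, C3, an open chain of six atoms in the reactant, and its two ends, N7 and C3, are not bonded to each other.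

Now the changes, read off the two drawings. N7-C3 forms, a new bond between the imidate nitrogen and the carbon bearing the ring. O5-C6 breaks, which cuts the allyl unit away from oxygen. C4-O5 rises to a double bond and N7-C4 drops to a single bond, so the imidate carbon becomes an amide carbonyl carbon. C6-C9 rises to a double bond and C9-C3 drops to a single bond, so the alkene now stands at the methylene end of the three-carbon unit, away from the ring.

The product reads like this. C3 carries a hydrogen, the fluorinated ring, N7 and C9, four different groups, and it is drawn as a stereocentre with a defined configuration. N7 keeps its hydrogen and sits between C3 and the carbonyl carbon C4, which still carries the trichloromethyl group. C9 carries one hydrogen and C6, now a terminal methylene, carries two. At the saddle point the reacting atoms form a ring of six atoms, a chair. My question for this step: how far along its path does that saddle point lie, and where does it stand in its class?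

How far a bond has come means the share that it has made of its change in Wiberg bond order between the path's two ends; energies are electronic, at B3LYP-D3(BJ)/def2-SVP, in the gas phase, counted from the minimum at the reactant end of the path. This step's barrier is 29.0 kcal/mol and its reaction energy -13.2 kcal/mol. The saddle point in numbers: N7-C3 2.25 Å (bond order 0.26) and O5-C6 2.05 Å (bond order 0.32). There the two forming and breaking bonds have come 46% of their way on the mean; in its class, 221 steps computed alike, the median is 44% and eight of ten lie between 41% and 47%: this step lies at the upper edge of that span, within a point of its end. Halved at the median of their reaction energies, -20.4 kcal/mol, these steps show a median of 43% at the saddle points of the more downhill half and of 46% in the other half: 3 points apart, the more downhill half the less far along, but step by step the tie is weak (a correlation of +0.46 between reaction energy and progress; under +0.50): in this class the two halves do not part clearly; this step is of the less downhill half. Its class beside two others computed alike, in the order of their median reaction energies; each gives that median and the median of how far the bonds have come at the saddle points: 30 steps of the kind a gas-phase four-centre addition of a single alcohol molecule across the two carbons of a ketene: -38.7 kcal/mol, 46%; this step's own class, 221 steps: -20.4 kcal/mol, 44%; 49 steps of the kind a 1,5-shift of a silyl group between the two oxygens of a silyl enol ether of a 1,3-dicarbonyl compound: +0.7 kcal/mol, 50%. Of every 100 steps of this step's class 0 have the bond in N7-C3's place further along at the saddle point, 94 the one in O5-C6's place, and in 6 the two are level or no call can be made; in this step O5-C6 is the further along. In this step's class the bonds have come within 3 points of the class's median in eight of ten or more of the steps: so much to allow for on a next step of the class.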